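Question: given `C[C:8]#[N+:6][S-:5].FC(F)(F)Oc1ccc([C:9]#[N:4])cc1>>C[c:8]1[n:6][s:5][c:9](-c2ccc(OC(F)(F)F)cc2)[n:4]1`, what has to happen at C8, N6, S5, C9 and N4, and what does the barrier of this step come to?

As drawn, from left to right, this step is a 1,3-dipolar cycloaddition of a nitrile sulfide to a nitrile.

Two bonds have to be made, C8-N4 and S5-C9. None has to be broken: every atom of the two molecules keeps the neighbours it has as drawn. C8-N6 and N4-C9 are both triple bonds as drawn, and neither is triple in the product, where both stand as bonds of the ring.

The first molecule is the nitrile sulfide, an open chain of the three atoms C8, N6 and S5. A methyl group sits on C8, N6 carries a formal positive charge and S5 a formal negative charge, and S5 is the terminal atom of the chain, with no further substituent. The second molecule is a nitrile. Its cyano group, C9 and N4, stands on a benzene ring, and the position opposite on that ring carries a trifluoromethoxy group. N4 is the terminal atom of the cyano group and bears nothing beyond C9.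

The two ends of the chain are the atoms that take up the two ends of the cyano group: C8 pairs with N4, and S5 pairs with C9.

New in the product is a five-membered ring, running through C8, N6, S5, C9 and N4, and the formal charges are gone. C8 bears the methyl group as a ring atom, and C9 bears the substituted benzene ring.

Both barriers are electronic energies in the gas phase, counted from the separated molecules, on geometries from B3LYP-D3(BJ)/def2-SVP.

At B3LYP-D3(BJ)/def2-SVP this step's barrier is 3.3 kcal/mol, at ωB97M-V/def2-TZVP 6.9 kcal/mol: a move by +3.6 kcal/mol.

Of its class 32 steps are computed alike: for them that move has a median of +3.6 kcal/mol, and eight of ten lie between +2.9 kcal/mol and +4.1 kcal/mol: this step lies inside that span.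

A next step of this class computed alike: its barrier at B3LYP-D3(BJ)/def2-SVP plus the class's median, give or take 0.7 kcal/mol, is what to expect at ωB97M-V/def2-TZVP: it held in eight of ten or more of these steps.

For this step too the sum came within the allowance: 6.9 kcal/mol, 0.0 kcal/mol from its barrier at ωB97M-V/def2-TZVP; taken as it is, the barrier at B3LYP-D3(BJ)/def2-SVP misses that at ωB97M-V/def2-TZVP by 3.6 kcal/mol; this step is itself among the 32 steps counted.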